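Question: how high is the barrier for the ring closure between `[CH2:8]=[N+:4]([O-:2])C1CC1` and `C[C:6]#[C:9]Br`, and on which conventions does that number depend?

As drawn, C8 is an unsubstituted methylene end, doubly bonded to N4. N4 carries a cyclopropyl group and the formally negative O2. In the alkyne, C6 bears a methyl group and C9 bears bromine. C8-C6 forms and O2-C9 forms, giving `CC1=C(Br)ON(C2CC2)C1`, whose ring has five members. The reacting atoms likewise form a ring of five atoms at the transition state.

The forecaster reasoned that an alkyne has to bend away from linearity and should therefore be a somewhat poorer partner than an alkene. It thought that the methyl group would make attack at its carbon slightly harder, while bromine was expected to help the attack of oxygen. The cyclopropyl group was thought to keep the dipole suited to this alkyne. For the reaction energy, the forecaster argued that trading pi bonds for two sigma bonds should release much energy.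

For what comes next, energies are given in electronic energy at ωB97M-V/def2-TZVP//B3LYP-D3(BJ)/def2-SVP in the gas phase, unless something else is named, and a barrier is counted from the separated molecules. The saddle point then stands at a barrier of 15.1 kcal/mol in electronic energy above the separated molecules at ωB97M-V/def2-TZVP//B3LYP-D3(BJ)/def2-SVP in the gas phase. On this height, the blind forecast of 19.0 kcal/mol for the barrier in electronic energy above the separated molecules at ωB97M-V/def2-TZVP//B3LYP-D3(BJ)/def2-SVP in the gas phase came out 3.9 kcal/mol too high. The product side lies at a reaction energy of -53.8 kcal/mol in electronic energy between the separate, relaxed molecules of the two sides at ωB97M-V/def2-TZVP//B3LYP-D3(BJ)/def2-SVP in the gas phase. The blind forecast of -36.0 kcal/mol for the reaction energy in electronic energy between the separate, relaxed molecules of the two sides at ωB97M-V/def2-TZVP//B3LYP-D3(BJ)/def2-SVP in the gas phase came out 17.8 kcal/mol too high.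

Now the kind of energy. Zero-point energy is the vibrational energy that a molecule keeps even in its lowest vibrational state. For this step, going from electronic energy to electronic energy with zero-point energy at B3LYP-D3(BJ)/def2-SVP in the gas phase raises the barrier, counted from the separated molecules, by 1.1 kcal/mol. One kind further, going from electronic energy to enthalpy at B3LYP-D3(BJ)/def2-SVP in the gas phase moves the barrier, counted from the separated molecules, by 0.6 kcal/mol, which counts as about the same. The harmonic treatment yields a barrier of 27.5 kcal/mol in free energy (harmonic, 1 atm) above the separated molecules at ωB97M-V/def2-TZVP//B3LYP-D3(BJ)/def2-SVP in the gas phase. Treating the low modes differently leads to a barrier of 28.2 kcal/mol in free energy (low modes after Grimme, 1 atm) above the separated molecules at ωB97M-V/def2-TZVP//B3LYP-D3(BJ)/def2-SVP in the gas phase. Changing the standard state as well leaves a barrier of 26.3 kcal/mol in free energy (low modes after Grimme, 1 M) above the separated molecules at ωB97M-V/def2-TZVP//B3LYP-D3(BJ)/def2-SVP in the gas phase.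

Finally the starting point of the count. The two partners form a complex, and from it the calculation finds a barrier of 18.2 kcal/mol in electronic energy above the complex of the two partners at ωB97M-V/def2-TZVP//B3LYP-D3(BJ)/def2-SVP in the gas phase. At the level of the geometry, counted from the complex of the two partners the barrier in electronic energy at B3LYP-D3(BJ)/def2-SVP in the gas phase is 4.2 kcal/mol higher than counted from the separated molecules. One caution: in a basis of this size each partner borrows the other's basis functions once the two are close, which lowers the complex and the transition state by a few kcal/mol against the separated molecules (basis-set superposition).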